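`O=C1C(=[O:5])[C@@H:4]([C:7](=[O:1])[NH:6][c:8]2ccccc2Cl)[CH2:2]N1c1ccccc1`

Start with the rings. The core is a lactam ring: its nitrogen carries a phenyl ring directly, the carbon beside that nitrogen is a carbonyl, and the next carbon along is the ketone with O5. Going on round, C4 holds the side chain and C2 closes back to the ring nitrogen. From C4 hangs an amide, C7 with its oxygen O1, and N6 links through C8 to a benzene ring bearing chlorine on the carbon beside C8.

`O=C1C(=[O:5])[C@@H:4]([C:7](=[O:1])[NH:6][c:8]2ccccc2Cl)[CH2:2]N1c1ccccc1`

The moving part is C7-N6, with H6 on N6. The motion is a turn around the bond from carbon to nitrogen of an N-aryl amide. All the atoms stay bonded as drawn, and only the arrangement around that axis changes. Energies and geometries come from OrbMol v2, a neural network potential.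

The forecaster began from the amide: turning about C7-N6 had to break the overlap between the nitrogen lone pair and the carbonyl, at a cost taken from plain secondary amides. The aryl ring on N6 competed for that lone pair and was expected to trim the barrier, while the electron-poor C4 beside the ketone bearing O5 made C7 a little greedier and gave some of that back. The start looked like the favoured arrangement, with the aryl on the oxygen side and H6 pointing past C4, where it could reach O5 and touch the ortho chlorine while the ring stayed coplanar with the amide. The forecaster mistakenly assumed that both contacts had to go during the turn, which pushed the estimate up again, but H6 and the chlorinated ring both ride on N6, so the turn itself need not break the contact with chlorine. At the end H6 sat beside O1 and gained nothing, while the aryl pressed against C4 and its substituents, forcing the chlorinated ring out of plane and costing conjugation. The forecaster therefore placed the end well above the start, by more than a plain anilide's gap. At the saddle the lone pair stood orthogonal to the carbonyl and nitrogen turned pyramidal, and the forecaster stretched C7-N6 accordingly.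

Time to hold that story against the calculation. The scale is gas-phase electronic energy, from the starting form, save where noted. The path opens with a climb of 19.4 kcal/mol in electronic energy to the saddle point. The barrier is that of one initial conformer. The guess for the barrier in electronic energy, 18.0 kcal/mol, ended up 1.4 kcal/mol too low. Adding thermal terms gives 18.6 kcal/mol as the free energy of activation at 298 K (low modes treated after Grimme). Just one of the two ways over the top was followed. Now the end of the path. The second minimum sits 7.7 kcal/mol above the first in electronic energy. The guess of 7.0 kcal/mol for the end minus the start in electronic energy lay 0.7 kcal/mol too low. The free energy of the step at 298 K comes to 7.5 kcal/mol. That leaves a return barrier of 11.7 kcal/mol in electronic energy. The potential was fitted to ωB97M-V in def2-TZVPD.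

Then the axis, which is what I wanted to check from the start. C7-N6 is 1.36 Å in the starting form, 1.43 Å at the top of the barrier and 1.36 Å in the final form. The guess for the axis at the saddle point, 1.44 Å, came out 0.01 Å too long. Next come the atoms around the amide. The sum of the three bond angles at N6 reads about 345° at the top of the barrier, against 360° in the starting form and 360° in the final form. In the starting form C7-O1 is 1.21 Å, at the top of the barrier 1.20 Å, in the final form 1.21 Å. C7-C4 comes to 1.53 Å at the top of the barrier, against 1.54 Å in the starting form and 1.54 Å in the final form.

Now I track where things point as the amide turns. The side of O1 is held by C8 in the starting form and by H6 in the final form. The dihedral angle O1-C7-N6-H6 passes from about -175° in the starting form to 66° at the top of the barrier and to about 5° in the final form. The torsion O1-C7-N6-C8 passes from about 0° through -68° at the top of the barrier to about 180°. At the top of the barrier C8 and H6 straddle the carbonyl plane and lean toward O1. Another line for the notebook. In the starting form the contact H6···O5 is 2.2 Å, at the top of the barrier 4.0 Å, in the final form 4.6 Å. Last, the parts that travel along. The group joined through N6-C8 turns as well. A turn about C7-C4 comes with the motion. The torsion angle O1-C7-C4-C2 is about 10° in the starting form, 2° at the top of the barrier and about 55° in the final form.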